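Look at what hangs on the atoms that will react. In the azide `Fc1cccc([N:6]=[N+:4]=[N-:8])c1`, the chain of three nitrogens runs from N6, which is attached directly to a benzene ring, through the central N4 to the terminal N8. That ring also carries a fluorine, meta to N6, and N4 and N8 carry the formal plus and minus charges as drawn. In the alkene `NC(=O)[CH:5]=[CH2:3]`, the double bond joins C5 to C3. C5 bears one hydrogen and the amide group, attached through its carbonyl carbon, while C3 is a methylene end with two hydrogens and nothing else. As drawn, the step is `Fc1cccc([N:6]=[N+:4]=[N-:8])c1.NC(=O)[CH:5]=[CH2:3]>>NC(=O)[C@@H:5]1[N:8]=[N:4][N:6](c2cccc(F)c2)[CH2:3]1`. The step drawn here, read from left to right, is a 1,3-dipolar cycloaddition of an azide to an alkene.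

Two bonds form in this step, each between one end of the azide chain and one end of the alkene. N6-C3 joins the nitrogen on the benzene ring to the methylene end, and N8-C5 joins the terminal nitrogen to the carbon holding the amide group. N6-N4 drops to a single bond, and C3-C5 drops to a single bond. No atom leaves: everything in the two molecules ends up in the one product. The product `NC(=O)[C@@H:5]1[N:8]=[N:4][N:6](c2cccc(F)c2)[CH2:3]1` has a new five-membered ring made of C3, C5, N8, N4 and N6, and it carries no formal charges. The benzene ring now stands on a ring nitrogen, N6, and the amide group on C5, which is a stereocentre, drawn as one configuration.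

Counted from the separated molecules: electronic energies, gas phase, geometries from B3LYP-D3(BJ)/def2-SVP throughout. Between M06-2X/def2-TZVP and ωB97M-V/def2-TZVP this step's barrier moves by -2.3 kcal/mol: from 18.5 kcal/mol to 16.2 kcal/mol. That move has a median of -2.4 kcal/mol in its class (443 steps computed alike) and runs from -2.7 kcal/mol to -1.9 kcal/mol in eight of ten: this step lies inside that span. In eight of ten or more of these steps the class's median, added to the barrier at M06-2X/def2-TZVP, gave the barrier at ωB97M-V/def2-TZVP to within 0.5 kcal/mol: on a next step of the class computed alike allow for that much. Held against this step: the sum, 16.1 kcal/mol, lies 0.1 kcal/mol from the barrier at ωB97M-V/def2-TZVP, 16.2 kcal/mol: inside the allowance.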